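In `[NH2:4][C:1](=[NH:6])[NH2:9].C[C:3](C)=[CH2:8]>>[NH:6]=[C:1]=[NH:4].C[CH:3](C)[CH2:8][NH2:9]`, two bonds have to be made, C3-H4 and C8-N9, and two have to be broken, N4-H4 and C1-N9. The hydrogen H4 leaves N4 and ends on C3, the alkene carbon that carries the two methyl groups. The amino nitrogen N9 leaves C1 and ends on C8, the methylene end of the alkene. Both transfers run between the same two molecules: `[NH:6]=[C:1]([NH2:4])[NH2:9]` hands over one hydrogen and one amino group, and `[CH2:8]=[C:3](C)C` takes up both across its double bond. C3-C8 drops to a single bond, and C1-N4 rises to a double bond. What remains is `[NH:6]=[C:1]=[NH:4]`, in which C1 carries two nitrogens where it carried three, beside `C[CH:3](C)[CH2:8][NH2:9]`. At the saddle point, six of the seven named atoms, C3, H4, N4, C1, N9 and C8, form a ring, and the bond C1-N6, which also changes, lies outside it.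

That saddle point and the minima on both sides were optimised at B3LYP-D3(BJ)/def2-SVP in the gas phase. The other levels taken up here are single points on those geometries. How high is the barrier at the geometry's own level? What do the other levels give for this same saddle point, and how far do the numbers differ from level to level?

Unless something else is named, an energy here is an electronic energy at B3LYP-D3(BJ)/def2-SVP in the gas phase, and a barrier is counted from the separated molecules. This step has, in the calculation, a 49.3 kcal/mol barrier in electronic energy above the separated molecules at B3LYP-D3(BJ)/def2-SVP in the gas phase. Of the three other levels, one keeps the basis set of the geometry's own level. Its single point yields a 55.6 kcal/mol barrier in electronic energy above the separated molecules at B3LYP/def2-SVP//B3LYP-D3(BJ)/def2-SVP in the gas phase. Two further levels share a basis set of their own. With the first of these the calculation arrives at a 57.1 kcal/mol barrier in electronic energy above the separated molecules at M06-2X/def2-TZVP//B3LYP-D3(BJ)/def2-SVP in the gas phase. The second gives a 56.9 kcal/mol barrier in electronic energy above the separated molecules at ωB97M-V/def2-TZVP//B3LYP-D3(BJ)/def2-SVP in the gas phase.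

How do the two sides of the reaction stand against each other? For the geometry's own level the calculation has a reaction energy in electronic energy between the separate, relaxed molecules of the two sides at B3LYP-D3(BJ)/def2-SVP in the gas phase that comes to 9.9 kcal/mol. The single point in the same basis set yields a reaction energy in electronic energy between the separate, relaxed molecules of the two sides at B3LYP/def2-SVP//B3LYP-D3(BJ)/def2-SVP in the gas phase that comes to 10.5 kcal/mol. The first of the two remaining levels gives a reaction energy in electronic energy between the separate, relaxed molecules of the two sides at M06-2X/def2-TZVP//B3LYP-D3(BJ)/def2-SVP in the gas phase that comes to 9.7 kcal/mol. The second gives a reaction energy in electronic energy between the separate, relaxed molecules of the two sides at ωB97M-V/def2-TZVP//B3LYP-D3(BJ)/def2-SVP in the gas phase that comes to 10.4 kcal/mol.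

How far does each barrier stand from the one at the geometry's own level? Taking the levels in the same order, going from B3LYP-D3(BJ)/def2-SVP to B3LYP/def2-SVP//B3LYP-D3(BJ)/def2-SVP, in electronic energy in the gas phase, raises the barrier, counted from the separated molecules, by 6.3 kcal/mol. For the first of the two levels that share a basis set, going from B3LYP-D3(BJ)/def2-SVP to M06-2X/def2-TZVP//B3LYP-D3(BJ)/def2-SVP, in electronic energy in the gas phase, raises the barrier, counted from the separated molecules, by 7.8 kcal/mol. For the second, going from B3LYP-D3(BJ)/def2-SVP to ωB97M-V/def2-TZVP//B3LYP-D3(BJ)/def2-SVP, in electronic energy in the gas phase, raises the barrier, counted from the separated molecules, by 7.6 kcal/mol.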